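`C#[C:5][C:3](=O)[NH:1][C:6](N)=O`

How high is the barrier of this step, and what margin do I keep when I meet a further step of its kind?

Take the groups from the drawing: the ethynyl group stands on the carbonyl carbon C3 through its inner carbon C5, the carbonyl carbon C6 bears an amino group, and N1, with its one hydrogen, links C3 to C6: `C#[C:5][C:3](=O)[NH:1][C:6](N)=O>>C#[C:5][C:6](N)=O.O=[C:3]=[NH:1]`.

In this step, as in every member of its class, a carbon-carbon bond forms, a carbon-carbon bond breaks, a carbon-nitrogen bond breaks and a carbon-nitrogen single bond becomes a double bond; the members are steps that start from one molecule, all from two public data sets and recomputed here. The sorting looks at the changing bonds and at which of them share an atom, at nothing beyond in the molecule; the members hold up to 10 non-hydrogen atoms.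

The reactant is an acyl urea, a single open-chain molecule, and the products are two molecules, propiolamide and isocyanic acid. Four atoms react: C3, C5, C6 and N1. Of these, C5 is an alkyne carbon, and C3 and C6 each carry a doubly bound oxygen. C6-C5 forms as the new carbon-carbon bond, C3-C5 breaks and N1-C6 breaks, and N1-C3 rises to a double bond. At the saddle point the reacting atoms form a ring of four atoms. In propiolamide, C6 now bears C5, which puts the alkyne directly on the amide carbonyl. In isocyanic acid, C3 now has double bonds to both N1 and its oxygen, and it is the middle atom of that molecule.

The two barriers told here count from the minimum at the reactant end of the path; in this class one molecule passes through the saddle point; all at B3LYP-D3(BJ)/def2-SVP, geometries and harmonic frequencies too, as an ideal gas at 298.15 K and 1 atm. To the electronic barrier are added the changes in zero-point energy and thermal enthalpy and the entropy term, which is minus the temperature times the change in entropy. In free energy the barrier of this step reads 73.0 kcal/mol, in electronic energy 75.5 kcal/mol: they differ by the correction, -2.5 kcal/mol. In the 151 steps counted for this class the median correction is -3.0 kcal/mol, four in five from -4.1 kcal/mol to -1.5 kcal/mol; this step's correction lies inside that range. On a further step of the class take 3.0 kcal/mol off the electronic barrier and keep a margin of 1.5 kcal/mol: that held in at least four of five counted steps. For this step the median correction gives 72.5 kcal/mol, the computed barrier 73.0 kcal/mol: a gap of 0.5 kcal/mol, inside the margin.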